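`C/[CH:8]=[CH:2]/[CH:4]=[CH:1]/Cl.O=C/[CH:3]=[CH:7]/Cl`

Student: How high is the barrier of this cycloaddition, and how far does the number depend on the level that is named with it?

Tutor: Start with the bonds. C8-C3 forms and C1-C7 forms, and these two new bonds join the diene `C/[CH:8]=[CH:2]/[CH:4]=[CH:1]/Cl` to its partner `O=C/[CH:3]=[CH:7]/Cl`. Within the diene, C8-C2 drops to a single bond and C4-C1 drops to a single bond, while C2-C4 rises to a double bond. In the other molecule C3-C7 drops to a single bond. The labelled equation is `C/[CH:8]=[CH:2]/[CH:4]=[CH:1]/Cl.O=C/[CH:3]=[CH:7]/Cl>>C[C@H:8]1[CH:2]=[CH:4][C@@H:1](Cl)[C@H:7](Cl)[C@H:3]1C=O`. The product `C[C@H]1C=C[C@@H](Cl)[C@H](Cl)[C@H]1C=O` is a six-membered carbocycle that carries the methyl group, the aldehyde group and both chlorine atoms on neighbouring ring carbons.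

At the saddle point the reacting atoms form a ring of six, the diene is s-cis, and the approach is endo. The saddle point and the minima on both sides were optimised at B3LYP-D3(BJ)/def2-SVP, and every other level is a single point on those structures.

Now the questions. How high is the climb at the geometry's own level? What do the other levels say of the same climb? One convention is needed here: energies are given in electronic energy at B3LYP-D3(BJ)/def2-SVP in the gas phase, unless something else is named, and a barrier is counted from the separated molecules.

For the climb, the calculation finds a barrier of 10.9 kcal/mol in electronic energy above the separated molecules at B3LYP-D3(BJ)/def2-SVP in the gas phase. The energy between the two sides comes out as a -41.4 kcal/mol reaction energy in electronic energy between the separate, relaxed molecules of the two sides at B3LYP-D3(BJ)/def2-SVP in the gas phase.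

Now turn to the second of the three levels. That single point yields a barrier of 23.7 kcal/mol in electronic energy above the separated molecules at B3LYP/def2-SVP//B3LYP-D3(BJ)/def2-SVP in the gas phase. Its companion value for the whole step is a -28.9 kcal/mol reaction energy in electronic energy between the separate, relaxed molecules of the two sides at B3LYP/def2-SVP//B3LYP-D3(BJ)/def2-SVP in the gas phase. Between these two levels, at B3LYP-D3(BJ)/def2-SVP, in electronic energy, the D3(BJ) dispersion term lowers the barrier, counted from the separated molecules, by 12.9 kcal/mol.

Then comes the remaining level. Here the computed result is a barrier of 17.8 kcal/mol in electronic energy above the separated molecules at ωB97M-V/def2-TZVP//B3LYP-D3(BJ)/def2-SVP in the gas phase. Across the step it gives a -42.7 kcal/mol reaction energy in electronic energy between the separate, relaxed molecules of the two sides at ωB97M-V/def2-TZVP//B3LYP-D3(BJ)/def2-SVP in the gas phase. Set against the geometry's own level, in electronic energy in the gas phase, the change from B3LYP-D3(BJ)/def2-SVP to ωB97M-V/def2-TZVP//B3LYP-D3(BJ)/def2-SVP raises the barrier, counted from the separated molecules, by 6.9 kcal/mol.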